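In `C[Si](C)(C)[C@H:6]1[C:7](=O)[CH:4]=[C:2]1C(F)(F)F>>C[Si](C)(C)/[CH:6]=[C:2](/C(F)(F)F)[CH:4]=[C:7]=O` one bond has to break, C7-C6, and none has to be made between atoms that were apart. The four-membered ring of C6, C7, C4 and C2 opens to a chain. The bonds that remain change as well: C7-C4 rises to a double bond, C2-C6 rises to a double bond, and C4-C2 drops to a single bond. The trimethylsilyl group stays on C6, the trifluoromethyl group stays on C2, and C7 keeps its oxygen. The step drawn here, read from left to right, is an electrocyclic ring opening of a cyclobutenone to a vinylketene.

Before anyone trusts a barrier for this step, the source of its geometry has to be known. The saddle point and the minima on both sides were optimised at B3LYP-D3(BJ)/def2-SVP, and every other level named here is a single point on those geometries. What remains open? How high is the barrier at the geometry's own level? What do the other levels give for this same saddle point? How far does each of them stand from the geometry's own level?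

For all that comes now, barriers are counted from the minimum at the reactant end of the path; unless something else is named they are given in electronic energy, in the gas phase, at B3LYP-D3(BJ)/def2-SVP. The step meets a 22.8 kcal/mol barrier in electronic energy above the minimum at the reactant end of the path at B3LYP-D3(BJ)/def2-SVP in the gas phase. Does a second level give the same figure? The calculation has a 23.9 kcal/mol barrier in electronic energy above the minimum at the reactant end of the path at B3LYP/6-31G(d)//B3LYP-D3(BJ)/def2-SVP in the gas phase. A third level has to be asked too, and it brings a 26.5 kcal/mol barrier in electronic energy above the minimum at the reactant end of the path at M06-2X/6-31G(d)//B3LYP-D3(BJ)/def2-SVP in the gas phase. The next single point yields a 25.7 kcal/mol barrier in electronic energy above the minimum at the reactant end of the path at PBE0-D3(BJ)/def2-SVP//B3LYP-D3(BJ)/def2-SVP in the gas phase. The remaining one brings a 28.4 kcal/mol barrier in electronic energy above the minimum at the reactant end of the path at ωB97X-D/def2-SVP//B3LYP-D3(BJ)/def2-SVP in the gas phase.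

A barrier leaves the other end of the path unexamined. Where does the product minimum stand against the reactant minimum, and does the sign stay the same from level to level? The geometry's own level has a -2.9 kcal/mol reaction energy in electronic energy between the minima at the two ends of the path at B3LYP-D3(BJ)/def2-SVP in the gas phase. Next comes a -1.7 kcal/mol reaction energy in electronic energy between the minima at the two ends of the path at B3LYP/6-31G(d)//B3LYP-D3(BJ)/def2-SVP in the gas phase. After it stands a -0.8 kcal/mol reaction energy in electronic energy between the minima at the two ends of the path at M06-2X/6-31G(d)//B3LYP-D3(BJ)/def2-SVP in the gas phase. Then comes a 1.9 kcal/mol reaction energy in electronic energy between the minima at the two ends of the path at PBE0-D3(BJ)/def2-SVP//B3LYP-D3(BJ)/def2-SVP in the gas phase. The set closes with a 2.1 kcal/mol reaction energy in electronic energy between the minima at the two ends of the path at ωB97X-D/def2-SVP//B3LYP-D3(BJ)/def2-SVP in the gas phase.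

One question is left for the barrier: how large is each gap to the geometry's own level? Taking the levels in the same order, from B3LYP-D3(BJ)/def2-SVP to B3LYP/6-31G(d)//B3LYP-D3(BJ)/def2-SVP the barrier, counted from the minimum at the reactant end of the path, rises by 1.1 kcal/mol; both barriers are in electronic energy in the gas phase. What of the third level? From B3LYP-D3(BJ)/def2-SVP to M06-2X/6-31G(d)//B3LYP-D3(BJ)/def2-SVP the barrier, counted from the minimum at the reactant end of the path, rises by 3.7 kcal/mol; both barriers are in electronic energy in the gas phase. And the next one? From B3LYP-D3(BJ)/def2-SVP to PBE0-D3(BJ)/def2-SVP//B3LYP-D3(BJ)/def2-SVP the barrier, counted from the minimum at the reactant end of the path, rises by 2.9 kcal/mol; both barriers are in electronic energy in the gas phase. Finally, from B3LYP-D3(BJ)/def2-SVP to ωB97X-D/def2-SVP//B3LYP-D3(BJ)/def2-SVP the barrier, counted from the minimum at the reactant end of the path, rises by 5.6 kcal/mol; both barriers are in electronic energy in the gas phase.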